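`C[N@@+:3](c1ccccc1)([CH2:1][C:2]#[CH:5])[O-:6]>>C[N:3](c1ccccc1)[O:6][CH:5]=[C:2]=[CH2:1]`

`C[N@+:3](c1ccc(C#N)cc1)([CH2:1][C:2]#[CH:5])[O-:6]>>C[N:3](c1ccc(C#N)cc1)[O:6][CH:5]=[C:2]=[CH2:1]`

The two reactions drawn here belong to one class: read from left to right, each is a [2,3] shift of propargylamine N-oxides to O-allenyl hydroxylamines.

One group separates the two starting materials: the phenyl member has a plain benzene ring on N3, and the 4-cyanophenyl member has a cyano group on that ring, at the para position. Each starting material is a propargylamine N-oxide. N3 carries a formal positive charge and holds four groups: a methyl group, the ring, O6 with its formal negative charge, and a propargyl chain. In that chain, the methylene carbon C1 is bonded to N3 and to C2, and C2 is joined by a triple bond to the terminal carbon C5.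

In both reactions, the C5-O6 bond forms and the C1-N3 bond breaks. C5-C2, a triple bond as drawn, is a double bond in the product, and C2-C1 rises to a double bond. The ring stands on N3, an atom that gives up a bond. The cyano group is on the ring carbon opposite the one bonded to N3, neither on a reacting atom nor next to one.

The products are O-allenyl hydroxylamines. N3 is neutral there and holds the methyl group, the ring and O6. O6 is bonded to C5, and the chain C5, C2, C1 is an allene with a methylene end at C1.

At 1.0 kcal/mol or less a gap counts as too close to call; no structure is optimised anew in the solvent model: the geometries are the gas-phase ones; all barriers here are electronic energies from one level, B3LYP-D3(BJ)/def2-SVP; a barrier means, for both members, the height above the reactant at its lowest located minimum.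

In the gas phase, the phenyl member has a barrier of 12.6 kcal/mol and the 4-cyanophenyl member one of 12.1 kcal/mol; with 0.5 kcal/mol between the two, the barriers are too close to call.

The phenyl member comes to a barrier of 14.7 kcal/mol in a conductor-like polarizable continuum model of acetonitrile, the 4-cyanophenyl member to one of 13.5 kcal/mol: the 4-cyanophenyl member has the lower barrier, by 1.2 kcal/mol.

The change from the gas phase to the conductor-like model of acetonitrile moves the phenyl member's barrier by +2.1 kcal/mol and the 4-cyanophenyl member's by +1.4 kcal/mol; taken as the 4-cyanophenyl member's barrier less the phenyl member's, the gap is -0.5 kcal/mol in the gas phase and -1.2 kcal/mol in the conductor-like model of acetonitrile, a move of 0.7 kcal/mol.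

Among 46 counted pairs that 36 reactions of the class form, 2.7 kcal/mol is the median size of a barrier's move and 0.4 kcal/mol that of a gap's; eight of ten gaps move by 0.7 kcal/mol or less; the order that is called in the gas phase, in 18 pairs, stands in the conductor-like model of acetonitrile in 14, is turned round in none and is too close to call in 4; this pair is one of those counted.

Where a further pair of the class comes in, the estimate of the gap in the conductor-like model of acetonitrile is the gap in the gas phase, to within 0.7 kcal/mol in eight cases of ten; against a gap's 0.4 kcal/mol, a barrier's own median move is 2.7 kcal/mol: twice as much or more; none of these numbers says how accurate the continuum model is.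

Here the gap moves by 0.7 kcal/mol, which is within the allowance of 0.7 kcal/mol; the order of the two is too close to call in the gas phase and called in the conductor-like model of acetonitrile, with the 4-cyanophenyl member the lower.

How often such an estimate holds was counted on some computed cases of the class; for further cases it may hold less often.

The gas-phase barriers are better taken from ωB97M-V/def2-TZVP, which on the same geometries gives 22.6 kcal/mol for the phenyl member and 21.8 kcal/mol for the 4-cyanophenyl member.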